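`C[C@@:2]1(C(F)F)[CH2:8][O:6][C:3]1=O`

Which bonds change in this step, and where does the step stand in its class? On C2 of the reactant `C[C@@:2]1(C(F)F)[CH2:8][O:6][C:3]1=O` sit a methyl group and a difluoromethyl group, next to the methylene carbon C8 and the carbonyl carbon C3; the product side shows `C[C:2](C(F)F)=[C:3]=O` and `[CH2:8]=[O:6]`. As drawn, from left to right, this step is a [2+2] cycloreversion of a beta-lactone to a ketene and a carbonyl compound. The reactant is a four-membered ring of three carbons and one oxygen. C2 carries four different groups and is a stereocentre as drawn; in the ketene it has three neighbours, and the stereocentre is gone. C2-C8 breaks, and O6-C3 breaks. C2-C3 rises to a double bond, and C8-O6 rises to a double bond; both pairs of atoms are already bonded in the ring. C3 ends with two double bonds, one to C2 and one to its oxygen. The second product, formaldehyde, consists of C8 with its two hydrogens and O6. Both levels are run on one set of geometries, from B3LYP-D3(BJ)/def2-SVP; each reaction energy is taken between the separate, relaxed molecules of the two sides; all energies are electronic energies in the gas phase. From B3LYP-D3(BJ)/def2-SVP to B3LYP-D3(BJ)/def2-TZVP this step's reaction energy goes from 38.6 kcal/mol to 31.8 kcal/mol: the reaction energy shifts by -6.8 kcal/mol. In this class, with 167 steps counted, the shift has a median of -5.9 kcal/mol, eight of ten from -7.3 kcal/mol to -5.4 kcal/mol; this step is among those counted and lies inside that span. Given a further step of the class, the estimate of the reaction energy at B3LYP-D3(BJ)/def2-TZVP is the value at B3LYP-D3(BJ)/def2-SVP less 5.9 kcal/mol, allowing 1.4 kcal/mol (how far that span reaches from its median); the margin is on the shift between the two levels alone, not on how accurate either level is. For this step the rule yields 38.6 kcal/mol less 5.9 kcal/mol, that is 32.7 kcal/mol; the calculation at B3LYP-D3(BJ)/def2-TZVP has 31.8 kcal/mol, 0.9 kcal/mol away, inside the margin. This step's reaction energy is better taken from ωB97M-V/def2-TZVP, which on the same geometries gives +38.9 kcal/mol.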